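I start with the two structures. The azide is `C[N:6]=[N+:7]=[N-:5]`. N6 bears the methyl group, N7 sits in the middle with the formal positive charge, and N5 is the terminal nitrogen with the formal negative charge. The alkene is `NC(=O)[CH:3]=[CH2:1]`. C1 is the plain methylene end. C3 bears the carboxamide group.

Now the bonds. N6-C1 forms. N5-C3 forms. That gives `C[N:6]1[N:7]=[N:5][C@H:3](C(N)=O)[CH2:1]1`, a five-membered ring as drawn. C1-C3 and N6-N7 drop to single bonds. The carboxamide group ends up on the carbon next to N5.

How high should this be? The forecaster reasoned that both new bonds would close in one pericyclic event. It mistook the terminal nitrogen for the more nucleophilic end of the azide, which is in fact the methyl-bearing N6, and it reasoned that the unsubstituted carbon should be the more electrophilic end of the alkene. From that mistake about the azide, the forecaster wrongly judged that the pairing asked about here would be the mismatched one, which should push the barrier up. It thought the amide would help only weakly compared with other acceptor groups. For the reaction energy, the forecaster expected a clear release from trading pi bonding for two sigma bonds, and it thought that the new ring would take some of that back.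

I need a convention next. I fix it once: unless something else is named, an energy here is an electronic energy at ωB97M-V/def2-TZVP on geometries from B3LYP-D3(BJ)/def2-SVP in the gas phase, and a barrier is counted from the separated molecules.

With that zero, the saddle point stands as a 14.2 kcal/mol barrier in electronic energy above the separated molecules at ωB97M-V/def2-TZVP//B3LYP-D3(BJ)/def2-SVP in the gas phase. On the height of the climb, the blind forecast of 22.0 kcal/mol for the barrier in electronic energy above the separated molecules at ωB97M-V/def2-TZVP//B3LYP-D3(BJ)/def2-SVP in the gas phase lies 7.8 kcal/mol over the calculated value. The far side of the step is a reaction energy in electronic energy between the separate, relaxed molecules of the two sides at ωB97M-V/def2-TZVP//B3LYP-D3(BJ)/def2-SVP in the gas phase that comes to -33.7 kcal/mol. The blind forecast of -30.0 kcal/mol for the reaction energy in electronic energy between the separate, relaxed molecules of the two sides at ωB97M-V/def2-TZVP//B3LYP-D3(BJ)/def2-SVP in the gas phase lies 3.7 kcal/mol over the calculated value.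

Same saddle point, another starting point. The two partners can form a complex, and from it I get a 20.1 kcal/mol barrier in electronic energy above the complex of the two partners at ωB97M-V/def2-TZVP//B3LYP-D3(BJ)/def2-SVP in the gas phase.

Now I keep the geometries and change the level. Side by side, keeping the structures of the saddle point and of the minima on both sides as B3LYP-D3(BJ)/def2-SVP gave them, the barrier in electronic energy above the separated molecules in the gas phase is 9.0 kcal/mol at B3LYP-D3(BJ)/def2-SVP, 8.1 kcal/mol at B3LYP-D3(BJ)/6-31G(d), 8.4 kcal/mol at PBE0-D3(BJ)/def2-SVP, 16.5 kcal/mol at ωB97X-D/def2-TZVP and 14.2 kcal/mol at ωB97M-V/def2-TZVP. Against the geometry's own level, going from B3LYP-D3(BJ)/def2-SVP to ωB97X-D/def2-TZVP//B3LYP-D3(BJ)/def2-SVP, in electronic energy in the gas phase, raises the barrier, counted from the separated molecules, by 7.6 kcal/mol. For the other hybrid, going from B3LYP-D3(BJ)/def2-SVP to PBE0-D3(BJ)/def2-SVP//B3LYP-D3(BJ)/def2-SVP, in electronic energy in the gas phase, moves the barrier, counted from the separated molecules, by 0.6 kcal/mol, which counts as about the same.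

The medium comes at the end. For acetonitrile, going from the gas phase to the SMD (solvation model based on density) continuum model of acetonitrile at B3LYP-D3(BJ)/def2-SVP, in electronic energy, raises the barrier, counted from the separated molecules, by 1.2 kcal/mol. For toluene, going from the gas phase to the SMD (solvation model based on density) continuum model of toluene at B3LYP-D3(BJ)/def2-SVP, in electronic energy, moves the barrier, counted from the separated molecules, by 0.1 kcal/mol, which counts as about the same.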